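`CO[C:5]1=[C:6](C2CCC2)[CH2:7][O:3][C:2](=O)[CH2:1]1`

A: Start with what stands on the ring. The ring that holds the ester group in the reactant has six atoms, one of them oxygen. C2 is the carbonyl carbon, with O3 as its ring oxygen and the methylene C1 as its other ring neighbour. C5 carries the methoxy group and C6 the cyclobutyl group, and these two atoms share the ring's double bond. C7 is a second methylene, set between C6 and O3.

B: What lies next to the methylenes, then?

A: C1 is bonded to C5, so the methoxy group stands one atom away from C1. C7 is bonded to C6, so the cyclobutyl group stands one atom away from C7.

B: Now the reaction as drawn.

A: Written out, the step is `CO[C:5]1=[C:6](C2CCC2)[CH2:7][O:3][C:2](=O)[CH2:1]1>>CO[C:5]([C:6](C1CCC1)=[CH2:7])=[CH2:1].O=[C:2]=[O:3]`.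

The step drawn here, read from left to right, is a retro-hetero-Diels-Alder loss of carbon dioxide from a 3,6-dihydro-2-pyranone to a diene.

B: Which bonds does that touch?

A: C1-C2 breaks, and C7-O3 breaks. C1-C5 rises to a double bond, C6-C7 rises to a double bond, and O3-C2 rises to a double bond. C5-C6 drops to a single bond. The ring is gone on the right-hand side: C2 and O3 leave as carbon dioxide, and C1 and C7 are the methylene ends of the diene.

B: Do the methoxy and cyclobutyl groups take part in these changes?

A: Each stays on its carbon from left to right, and no hydrogen moves.

B: That leaves two bonds to break. Do they go together or one after the other? And where on the path does the transition state lie?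

A: Let us walk the path and see. What follows is electronic energy at B3LYP-D3(BJ)/def2-SVP in the gas phase wherever nothing else is named, with each barrier counted from the minimum at the reactant end of the path. By bond order is meant the Wiberg bond order in the IAO basis, by charge the IAO charge. Take C1-C2 and C7-O3 as the two bonds to watch. At 2% of the stretch of the path in which the bonds change the electronic energy at B3LYP-D3(BJ)/def2-SVP in the gas phase is 11.2 kcal/mol above the minimum at the reactant end of the path, with C1-C2 at 1.53 Å (bond order 0.94), C7-O3 at 1.56 Å (0.84).

B: Where is the top of the climb, and how high does it stand?

A: The transition state lies at 45% of the stretch of the path in which the bonds change. Judged by how far the bond changes have come, the transition state is central. The calculation gives a barrier in electronic energy above the minimum at the reactant end of the path at B3LYP-D3(BJ)/def2-SVP in the gas phase that comes to 28.9 kcal/mol. Beside it stands a barrier in electronic energy above the minimum at the reactant end of the path at ωB97M-V/def2-TZVP//B3LYP-D3(BJ)/def2-SVP in the gas phase that comes to 33.2 kcal/mol.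

B: Back to the two breaking bonds. In what sequence do they change?

A: Along the path C7-O3 changes before C1-C2. In terms of the path, C7-O3 is half changed at 32% of the stretch of the path in which the bonds change, and C1-C2 is half changed at 66% of that stretch. At the transition state, C1-C2 is less advanced than C7-O3.

B: Is there a resting point between the two events?

A: The path runs in one stage.

B: Then take me to the other side of the transition state. What remains of the two bonds there?

A: Look once again at C1-C2 and C7-O3, now close to the end of the stretch. At 97% of the stretch of the path in which the bonds change the electronic energy at B3LYP-D3(BJ)/def2-SVP in the gas phase is 9.7 kcal/mol above the minimum at the reactant end of the path, with C1-C2 at 2.33 Å (bond order 0.11), C7-O3 at 2.64 Å (0.01). At 97% of that stretch the path is not yet at its end: the energy there lies 14.7 kcal/mol above the minimum at the product end of the path. The step has a -5.0 kcal/mol reaction energy in electronic energy between the minima at the two ends of the path at B3LYP-D3(BJ)/def2-SVP in the gas phase.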